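A: Start from the drawn reactant, `C/[CH:6]=[C:3](O)\[C:9](O)=[N:4]\N`. C6 carries a methyl group and a hydrogen and is doubly bonded to C3. C3 bears a hydroxyl group and is singly bonded to C9. C9 bears a second hydroxyl group and is doubly bonded to N4, and N4 carries an amino group.

B: So four atoms in a row, C6, C3, C9, N4, with a double bond at each end. What happens to the ends?

A: The ends join. C6-N4 forms, and the product `C[CH:6]1[C:3](O)=[C:9](O)[N:4]1N` is a ring of four atoms as drawn, with the methyl group still on C6 and the amino group still on N4.

B: And the bonds in between?

A: C3-C6 drops to a single bond. C9-C3 rises to a double bond. C9-N4 drops to a single bond. Both hydroxyl groups end up on the one double bond left in the ring.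

B: At the saddle point, which atoms are involved?

A: The reacting atoms form a ring of four atoms there: C6, C3, C9 and N4. Labelled, the step is `C/[CH:6]=[C:3](O)\[C:9](O)=[N:4]\N>>C[CH:6]1[N:4](N)[C:9](O)=[C:3]1O`.

B: Then the questions. How high is the barrier, where does the product lie against the reactant, and how does each number differ between levels? Give me the convention before any energy.

A: Here it is: unless something else is named, an energy here is an electronic energy at B3LYP-D3(BJ)/def2-SVP in the gas phase, and a barrier is counted from the minimum at the reactant end of the path. The saddle point and the minima on both sides were optimised at that level, and every other level is a single point on those geometries.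

B: The geometry's own level, then.

A: For the climb the calculation finds a barrier in electronic energy above the minimum at the reactant end of the path at B3LYP-D3(BJ)/def2-SVP in the gas phase that comes to 52.1 kcal/mol. The product end comes with a reaction energy of 33.9 kcal/mol in electronic energy between the minima at the two ends of the path at B3LYP-D3(BJ)/def2-SVP in the gas phase.

B: What does the dispersion term do?

A: With the term left out there is a barrier in electronic energy above the minimum at the reactant end of the path at B3LYP/def2-SVP//B3LYP-D3(BJ)/def2-SVP in the gas phase that comes to 52.6 kcal/mol. In short, at B3LYP-D3(BJ)/def2-SVP, in electronic energy, the D3(BJ) dispersion term moves the barrier, counted from the minimum at the reactant end of the path, by 0.6 kcal/mol, which counts as about the same. The ring product then has a reaction energy of 34.2 kcal/mol in electronic energy between the minima at the two ends of the path at B3LYP/def2-SVP//B3LYP-D3(BJ)/def2-SVP in the gas phase.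

B: Now the two levels with the other basis set.

A: One of them yields a barrier in electronic energy above the minimum at the reactant end of the path at M06-2X/def2-TZVP//B3LYP-D3(BJ)/def2-SVP in the gas phase that comes to 53.1 kcal/mol. As for the shift, set against B3LYP-D3(BJ)/def2-SVP, M06-2X/def2-TZVP//B3LYP-D3(BJ)/def2-SVP raises the barrier, counted from the minimum at the reactant end of the path, by 1.1 kcal/mol, both in electronic energy in the gas phase. Between the two ends it has a reaction energy of 30.2 kcal/mol in electronic energy between the minima at the two ends of the path at M06-2X/def2-TZVP//B3LYP-D3(BJ)/def2-SVP in the gas phase.

B: And the remaining one?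

A: Its single points come out as a barrier in electronic energy above the minimum at the reactant end of the path at ωB97M-V/def2-TZVP//B3LYP-D3(BJ)/def2-SVP in the gas phase that comes to 51.7 kcal/mol, beside a reaction energy of 29.2 kcal/mol in electronic energy between the minima at the two ends of the path at ωB97M-V/def2-TZVP//B3LYP-D3(BJ)/def2-SVP in the gas phase. For the barrier, set against B3LYP-D3(BJ)/def2-SVP, ωB97M-V/def2-TZVP//B3LYP-D3(BJ)/def2-SVP moves the barrier, counted from the minimum at the reactant end of the path, by 0.3 kcal/mol, which counts as about the same, both in electronic energy in the gas phase.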